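The bond that forms and the bond that breaks both sit in this step: `[Pd+:1]([c:5]1ncc(c(c1O)CO)CO)(<-[P:2](C1CCCCC1)(c1ccccc1-c1c(OC)cccc1OC)C1CCCCC1)<-[OH:4][B-:6](O)([c:3]1cccs1)O>>[Pd:1]([c:3]1sccc1)(<-[OH:4][B:6](O)O)([c:5]1ncc(CO)c(c1O)CO)<-[P:2](C1CCCCC1)(C1CCCCC1)c1ccccc1-c1c(OC)cccc1OC` C3 leaves B6 for Pd1. The step is an aryl transfer from boron to palladium (a transmetalation). The drawing leaves it out, but C3 bridges B6 and Pd1 from the start. Pd1 also holds the pyridine ring through C5, a ring that carries a hydroxyl group and hydroxymethyl groups, and it holds the borate through O4. The phosphine is dimethoxybiphenylyl dicyclohexylphosphine, bound through P2. B6 holds O4, further hydroxyl groups and the thienyl ring through C3, the ring carbon beside sulfur. Coordinates and energies come from a neural network potential named OrbMol v2.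

The forecaster had only the drawing and read the start as a tight internal ion pair, a cationic palladium holding an anionic borate through O4. With the ring of Pd1, O4, B6 and C3 already in place and no ligand needing to leave, the forecaster judged that little reorganisation was needed. The electron-rich thienyl ring and the negative charge on tetrahedral B6 looked like a good donor pair pushing electrons into C3-B6, and electrophilic Pd1 offered a weak site opposite P2 that suited the incoming carbon, though the phosphine crowded it a little. The forecaster pictured the thienyl ring tilting upright against the coordination plane while B6 flattened toward boric acid, still held through O4 as a weak donor, and the hydroxypyridyl group mostly looked on. Collapse of the gas-phase charge separation on the way to neutral products argued for an early, low saddle point. Pd1-C3 was therefore placed just beyond a finished bond there, and C3-B6 only moderately stretched.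

Here is what the calculation found. Barriers count from the starting minimum, as gas-phase electronic energy. It gives a 9.6 kcal/mol barrier. The barrier comes from one starting conformer. The forecast of 7.0 kcal/mol for the barrier ended up 2.6 kcal/mol too low. The end minus the start is 0.3 kcal/mol, too little to call one the lower. After the step, boric acid stays on Pd1 through O4, and the thienyl ring and the pyridine ring both sit on Pd1, through C3 and C5, with P2 still in place.

Now the bonds, taken in turn. Pd1-C3 runs from 2.40 Å through 2.15 Å at the saddle point to 2.04 Å. On the forming bond at the saddle point the forecaster offered 2.22 Å, which is 0.07 Å too long. Before the step C3-B6 is 1.65 Å, at the saddle point 2.07 Å. For the breaking bond at the saddle point the forecast stood at 1.90 Å, 0.17 Å too short. Next comes the oxygen link between boron and palladium. B6-O4 is 1.53 Å before the step, 1.45 Å in the transition structure and 1.40 Å after the step. Pd1-O4 runs from 2.15 Å before the step to 2.18 Å at the saddle point. The rest of the frame is quick to read. Pd1-C5 is 1.97 Å at all three points. The total of the angles between the oxygens at B6 moves from 329° through 344° at the transition state to 359°. At the transition state C3 stands opposite P2, and O4 opposite C5. A note for your planning follows. No further arrangement of the groups round palladium was computed. Read the figures with that boundary in mind, and with the origin of the energies beside it. The potential approximates ωB97M-V with def2-TZVPD.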